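Bonds to account for in `CC(=O)[N:7]1[CH2:4][CH:5]=[C:1]1CC#N>>CC(=O)/[N:7]=[C:1](\CC#N)[CH:5]=[CH2:4]`: N7-C4 has to break, and no new bond forms between atoms that were apart. On the drawing, N7-C1 rises to a double bond, C5-C4 rises to a double bond, and C1-C5 drops to a single bond.

The step drawn here, read from left to right, is a ring opening of N-acyl-2-azetines to N-acyl-1-azadienes.

Note to self on the left side, `CC(=O)[N:7]1[CH2:4][CH:5]=[C:1]1CC#N`. It has a four-membered ring. The ring atoms go round as N7, C4, C5, C1, so N7 is joined to both C4 and C1, and the only double bond in the ring is C1-C5. N7 carries the acetyl group, and its carbonyl stays untouched in the drawing. C1 carries the cyanomethyl group, which also comes through the drawing unchanged. C4 is the ring methylene, C5 the ring carbon with one hydrogen. On the right side, `[CH2:4]=[CH:5]/[C:1](CC#N)=[N:7]/C(C)=O`, the ring is gone: an open chain with N7 doubly bound to C1, and C1 also bearing the cyanomethyl group and a vinyl group made of C5 and C4. C4 is now a terminal methylene. N7 keeps the acetyl group in both structures.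

Things to pin down: where the top of the path sits, what N7-C4 looks like there, and how far that bond has changed.

Conventions, for later reference: energies are given in electronic energy at B3LYP-D3(BJ)/def2-SVP in the gas phase and a barrier is counted from the minimum at the reactant end of the path, unless something else is named. Likewise, by bond order is meant the Wiberg bond order in the IAO basis.

The bond to track along the path is N7-C4: once 4% of the stretch of the path in which the bonds change lies behind, the electronic energy at B3LYP-D3(BJ)/def2-SVP in the gas phase has come to 10.9 kcal/mol above the minimum at the reactant end of the path; N7-C4 measures 1.63 Å (bond order 0.91).

Where does the transition state lie? The transition state comes at 57% of the stretch of the path in which the bonds change. What does N7-C4 look like at that place? Once 57% of the stretch of the path in which the bonds change lies behind, the electronic energy at B3LYP-D3(BJ)/def2-SVP in the gas phase has come to 33.9 kcal/mol above the minimum at the reactant end of the path; N7-C4 measures 2.06 Å (bond order 0.55).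

How high is the barrier? Computed, it is a 33.9 kcal/mol barrier at B3LYP-D3(BJ)/def2-SVP in the gas phase, in electronic energy, above the minimum at the reactant end of the path, beside a 36.2 kcal/mol barrier at ωB97M-V/def2-TZVP//B3LYP-D3(BJ)/def2-SVP in the gas phase, in electronic energy, above the minimum at the reactant end of the path.

How far has the breaking bond changed at the transition state? At the transition state the breaking bond stands at 47% of its change in bond order; under 40% counts as early and over 60% as late, so it is central; the per cent of the stretch measures something else, the place on the way. Where is N7-C4 halfway through its own change? N7-C4 is half changed at 59% of the stretch of the path in which the bonds change.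

The path has a single stage.

Once more N7-C4: once 97% of the stretch of the path in which the bonds change lies behind, the electronic energy at B3LYP-D3(BJ)/def2-SVP in the gas phase has come to 18.6 kcal/mol above the minimum at the reactant end of the path; N7-C4 measures 2.33 Å (bond order 0.15).

The path goes on beyond the point at 97% of that stretch: the energy there is still 27.5 kcal/mol above the minimum at the product end of the path. Overall, the calculation gives a -8.9 kcal/mol reaction energy at B3LYP-D3(BJ)/def2-SVP in the gas phase, in electronic energy, between the minima at the two ends of the path.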